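The step to read is `C=[CH:8][O:3]/[N:1]=C\N>>C=[CH:8]/[N+:1](=C/N)[O-:3]`, and the question is which groups sit on its reacting atoms. A carbon-nitrogen bond forms and a carbon-oxygen bond breaks: this step and the other members of its class, steps that start from one molecule, taken from two public data sets and computed anew, share this pattern of bonds. The class takes in which changing bonds share an atom and leaves out all else in a structure; in size the members go up to 10 non-hydrogen atoms.

What does the reactant carry at those atoms? It is an unbranched open chain of six heavy atoms. C8 is the inner carbon of a vinyl group: it bears one hydrogen, a double bond to a terminal methylene carbon, and a single bond to O3. O3 has two neighbours, C8 and N1, and is uncharged as drawn. N1 bears a lone double bond to a carbon, and that carbon carries one hydrogen and an amino group at the far end of the chain.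

Which bonds change? There are two, and they share C8. C8-O3 breaks, and C8-N1 forms in the same step, so the vinyl group passes from oxygen to nitrogen within one molecule.

What is new in the product? N1 now has three neighbours, namely C8, O3 and the carbon of its double bond, and it bears a formal positive charge. O3 is now bonded to N1 alone and bears a formal negative charge.

Counted from the minimum at the reactant end of the path: electronic energies, gas phase, geometries from B3LYP-D3(BJ)/def2-SVP throughout. This step's barrier reads 60.6 kcal/mol at B3LYP/def2-SVP and 60.1 kcal/mol at B3LYP-D3(BJ)/def2-SVP, a move by -0.5 kcal/mol. That move has a median of -0.8 kcal/mol in its class (120 steps computed alike) and runs from -1.8 kcal/mol to -0.2 kcal/mol in eight of ten: this step lies inside that span. The class moves by -0.8 kcal/mol in the median, by less than its allowance; on a single step the median may help or not; for a next step of this class computed alike, add the class's median to its barrier at B3LYP/def2-SVP and allow 1.0 kcal/mol either way for the barrier at B3LYP-D3(BJ)/def2-SVP: it held in eight of ten or more of these steps. With nothing added this step's barriers at B3LYP/def2-SVP and at B3LYP-D3(BJ)/def2-SVP lie 0.5 kcal/mol apart; once the median is added the distance is 0.3 kcal/mol (the sum: 59.8 kcal/mol): within the allowance. This step is itself among the 120 steps counted.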